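A: The forecaster saw this drawing and the bonds that change: `CCC[N:9]1CC(=CCC1)c1nc(sc1)NC.Fc1ccc([CH2:6][Br:8])cc1>>CCC[N@@+:9]1([CH2:6]c2ccc(F)cc2)CCC=C(c2csc(NC)n2)C1.[Br-:8]`. It saw no number of the calculation.

B: What can be read off the drawing?

A: N9 is a ring nitrogen that carries the propyl group. C6 is the benzylic carbon of the fluorobenzyl bromide, and it is bonded to Br8. N9-C6 forms and C6-Br8 breaks. In the product N9 has four carbon groups and a formal positive charge, and Br8 stands apart as bromide. Neither bond involves the thiazole ring. The drawing shows an SN2 attack on an alkyl halide by a tertiary amine.

B: What did the forecaster make of that?

A: The forecaster pictured N9 attacking C6 from the back. It reasoned that charge would have to separate with only the attraction within the ion pair to stabilise it.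

B: What should ease that?

A: The benzylic carbon should let the ring spread the developing charge. Bromide should leave readily. The forecaster thought the alkyl-substituted nitrogen a fairly strong nucleophile.

B: And what should work against it?

A: It thought the propyl group and the ring should obstruct the approach to N9. It reasoned that binding between the two partners should be partly lost at the transition state.

B: What about the two bonds?

A: It expected C6-Br8 to be strongly stretched and N9-C6 to stay well longer than in the product. It expected the benzylic carbon to keep both distances fairly long. The forecaster concluded with one figure for the barrier and one length for each bond.

B: Now the calculation. How high is the climb?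

A: OrbMol v2 (a neural network potential) gave both geometries and energies. Gas-phase electronic energy is meant, measured from the complex of the two partners, except where stated. The computation finds a barrier that comes to 28.0 kcal/mol. The blind forecast of 17.0 kcal/mol for the barrier was 11.0 kcal/mol too low. A single initial conformer underlies the barrier.

B: What does the bonding look like at the saddle point?

A: Wiberg bond orders and charges come from GFN2-xTB. That structure has an N9-C6 bond order of 0.36 at the saddle and a C6-Br8 bond order of 0.44.

B: And the distances, beginning with the bond that breaks?

A: For the bond to bromine, the optimised structures give a C6-Br8 separation of 1.97 Å at the reactant end and a C6-Br8 distance of 2.59 Å at the saddle point. The forecast of 2.50 Å for C6-Br8 lay 0.09 Å too short.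

B: And the bond that forms?

A: The new bond to nitrogen shows N9-C6 of length 2.00 Å at the saddle, beside N9-C6 measuring 1.53 Å in the path's last minimum. The blind forecast of 2.12 Å for N9-C6 at the saddle point turned out 0.12 Å too long. The potential approximates ωB97M-V in def2-TZVPD.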